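How far does the barrier of the step `C/[CH:6]=[CH:9]/c1cccc(C#N)c1.C[C:7](=[O:1])[O:10][OH:8]>>C[C@H:6]1[C@H:9](c2cccc(C#N)c2)[O:8]1.C[C:7]([OH:1])=[O:10]` differ from one level of theory to another?

C6-O8, C9-O8 and H8-O1 form, while O8-H8 and O8-O10 break. Alongside these, C6-C9 drops to a single bond, C7-O1 drops to a single bond and O10-C7 rises to a double bond. Reading the atoms one by one, O8 starts in the peracid, where it holds H8 and is joined to O10. It ends bonded to both C6 and C9, in a three-membered ring of C6, C9 and O8. C6 carries the methyl group and C9 the benzene ring with its cyano group, and each keeps its group. H8 ends on O1, the carbonyl oxygen of the peracid, and C7 now belongs to a carboxylic acid.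

As drawn, from left to right, this step is an epoxidation of an alkene by a peracid (the Prilezhaev reaction).

The saddle point of this step and the minima on both sides were optimised at B3LYP-D3(BJ)/def2-SVP, and every other level here is a single point on those geometries. Here the level is B3LYP-D3(BJ)/def2-SVP in the gas phase, energies are told in electronic energy and a barrier is measured from the separated molecules, save where something else is named. What does the change to B3LYP/def2-SVP do to the barrier? What does the change to ωB97M-V/def2-TZVP do to it? And what number stands at each level?

The level that shares its basis set with the geometry's own comes first. Taking that step, in electronic energy in the gas phase, the change from B3LYP-D3(BJ)/def2-SVP to B3LYP/def2-SVP//B3LYP-D3(BJ)/def2-SVP raises the barrier, counted from the separated molecules, by 5.0 kcal/mol. For the second single point, in electronic energy in the gas phase, the change from B3LYP-D3(BJ)/def2-SVP to ωB97M-V/def2-TZVP//B3LYP-D3(BJ)/def2-SVP raises the barrier, counted from the separated molecules, by 12.1 kcal/mol.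

The barriers themselves come next, in the same order of levels. For this saddle point, one set of structures, the saddle point and the minima on both sides as optimised at B3LYP-D3(BJ)/def2-SVP, gives a barrier in electronic energy above the separated molecules in the gas phase of 11.3 kcal/mol at B3LYP-D3(BJ)/def2-SVP, 16.3 kcal/mol at B3LYP/def2-SVP and 23.4 kcal/mol at ωB97M-V/def2-TZVP.

The two sides of the step remain, with `C/C=C/c1cccc(C#N)c1` and `CC(=O)OO` on the left and `C[C@@H]1O[C@H]1c1cccc(C#N)c1` and `CC(=O)O` on the right. How much energy separates them at each level? The calculation gives a -48.0 kcal/mol reaction energy in electronic energy between the separate, relaxed molecules of the two sides at B3LYP-D3(BJ)/def2-SVP in the gas phase. Next comes a -48.0 kcal/mol reaction energy in electronic energy between the separate, relaxed molecules of the two sides at B3LYP/def2-SVP//B3LYP-D3(BJ)/def2-SVP in the gas phase. The last entry is a -50.8 kcal/mol reaction energy in electronic energy between the separate, relaxed molecules of the two sides at ωB97M-V/def2-TZVP//B3LYP-D3(BJ)/def2-SVP in the gas phase.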